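Note to self, one pair of reactions.

Methoxymethyl member: `COC[C:1]1=[CH:3][C@H:9]2O[C@@H:6]1[CH:7]=[CH:5]2>>COC[C:1]#[CH:3].o1[cH:9][cH:5][cH:7][cH:6]1`

Fluoro member: `F[C:1]1=[CH:3][C@H:9]2O[C@@H:6]1[CH:7]=[CH:5]2>>F[C:1]#[CH:3].o1[cH:9][cH:5][cH:7][cH:6]1`

Taken from left to right as drawn, the one reaction is a retro-Diels-Alder loss of an alkyne from a 7-oxanorbornadiene to a furan and so is the other.

What stays the same in both: the left-hand side is one molecule, a six-membered carbon ring C1, C3, C9, C5, C7, C6 with an oxygen bridging C9 and C6, and with double bonds at C1-C3 and C5-C7. The right-hand side is two molecules: an alkyne built on C1 and C3, and a furan whose ring holds that oxygen with C9, C5, C7 and C6. The furan is the same molecule for the methoxymethyl member and the fluoro member.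

Bond changes, told once for both members: C9-C3 breaks and C6-C1 breaks. C9-C5 rises to a double bond, and C7-C6 rises to a double bond. C5-C7 drops to a single bond. C1-C3 rises to a triple bond.

The one thing changed between the members is the group on C1: methoxymethyl in the methoxymethyl member, fluoro in the fluoro member. It stands directly on an atom whose bonds change. On the left-hand side C1 is a ring carbon of a double bond, joined to C6. On the right-hand side C1 is one end of the triple bond, and the alkyne is the molecule that carries the group.

Right-hand side less left-hand side, taken between the separate, relaxed molecules of the two sides: that is either member's reaction energy; two reaction energies within 1.0 kcal/mol of each other are too close to call; otherwise the more negative one is named as the lower; the level B3LYP-D3(BJ)/def2-SVP and electronic energy are common to the four reaction energies; the four numbers rest on the structures optimised in the gas phase.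

In the gas phase the methoxymethyl member shows a reaction energy of 13.9 kcal/mol, the fluoro member one of 23.4 kcal/mol, so that the methoxymethyl member lies 9.5 kcal/mol lower.

In a conductor-like polarizable continuum model of toluene the reaction energy of the methoxymethyl member is 13.3 kcal/mol and that of the fluoro member 23.7 kcal/mol: a difference of 10.4 kcal/mol, and the methoxymethyl member lies lower.

Run the fluoro member's reaction forwards and the methoxymethyl member's backwards, on paper: the energy of that exchange is the fluoro member's reaction energy less the methoxymethyl member's.

Putting the conductor-like model of toluene in place of the gas phase shifts the methoxymethyl member's reaction energy by -0.6 kcal/mol and the fluoro member's by +0.3 kcal/mol; that takes the difference from +9.5 kcal/mol to +10.4 kcal/mol: a change of 0.9 kcal/mol.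

For 202 pairs from 157 reactions of the class, 0.2 kcal/mol is the median size of a difference's change, 0.6 kcal/mol that of a reaction energy's shift; in eight pairs out of ten the change is 0.4 kcal/mol or less; for the 108 pairs that can be ranked in the gas phase, the ranking in the conductor-like model of toluene is the same in 101, reversed in none and too close to call in 7; this pair is part of that count.

For one more pair from the class, the difference in the conductor-like model of toluene can be put equal to the one in the gas phase, a rule that is off by 0.4 kcal/mol or less eight times out of ten; the lower member stays the lower in 101 of 108 pairs that can be ranked; one reaction energy alone shifts by 0.6 kcal/mol in the median, at least double the 0.2 kcal/mol of a difference; whether the continuum model is right in itself, these counts do not say.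

Held against that rule, this pair's difference changes by 0.9 kcal/mol, outside the rule's 0.4 kcal/mol; and the methoxymethyl member keeps the lower reaction energy from the gas phase to the conductor-like model of toluene.

How often such an estimate holds was counted on some computed cases of the class; for further cases it may hold less often.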